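Bonds to break and make, read off the drawing: `CC(=O)N(C)[C:2]1=[C:3](C(F)(F)F)[C@@H:1]2CC[C@H:4]1[C:8]2=[O:7]>>CC(=O)N(C)[C:2]1=[CH:4]CC[CH:1]=[C:3]1C(F)(F)F.[C-:8]#[O+:7]`. C1-C8 and C4-C8 break, and no bond forms between atoms that were apart. The starting material is a ketone whose carbonyl carbon C8, double-bonded to O7, is held in place by its single bonds to C1 and C4. C1 and C4 each bear one hydrogen and are linked a second way by a chain of two methylene groups. A third link runs from C1 through C3 and C2 to C4, with C3 and C2 sharing a ring double bond. C3, next to C1, carries a trifluoromethyl group. C2, next to C4, carries a nitrogen that holds a methyl group and an acetyl group. With C8 gone, C1-C3 rises to a double bond, C2-C4 rises to a double bond, and C3-C2 drops to a single bond. C8 leaves with O7 as carbon monoxide, drawn with a triple bond, a formal negative charge on carbon and a formal positive charge on oxygen. The organic product is a six-membered carbon ring holding two double bonds joined by one single bond. C1 and C4 are now double-bond carbons with one hydrogen each.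

As drawn, this reaction is a cheletropic loss of carbon monoxide from a cyclic ketone to a diene; a card (a summary in numbers, counted over reactions of one class) of that class is counted over 53 such reactions that we have computed ourselves; without exception they start from a norborn-2-en-7-one with hydrogen or a methoxy, methoxycarbonyl, methyl, phenyl or trifluoromethyl group on a double-bond carbon of the ring; each holds 14 to 20 non-hydrogen atoms in all. From one of the card's reactions to the next the group on the other double-bond carbon changes. The level is ωB97M-V/def2-TZVP//B3LYP-D3(BJ)/def2-SVP in the gas phase, the energies are electronic, and a barrier counts from the minimum at the reactant end of the path. The barriers on the card centre on a median of 37.9 kcal/mol and, for eight of ten, stay between 36.0 kcal/mol and 39.9 kcal/mol. Tried on its own members, each left out in turn, the median of the others misses the calculated barrier by 1.2 kcal/mol on the mean; 81% of these estimates lie within two kcal/mol. The estimate for this reaction is 37.9 kcal/mol: the median of the members beside it. The calculation on this reaction itself puts the barrier at 40.4 kcal/mol. Against the card's middle eight tenths this barrier lies over the span's upper end. At 2.5 kcal/mol too low, the estimate's miss is larger than the card's mean error of 1.2 kcal/mol. For the two breaking bonds the card keeps two counts: one of the shorter and one of the longer in each reaction; at the saddle point, the shorter breaking bond (C1-C8 here) spans 2.03 Å to 2.10 Å over the card's middle eight tenths, is estimated at 2.07 Å and calculated at 2.10 Å; the longer breaking bond (C4-C8 here) spans 2.11 Å to 2.23 Å over the card's middle eight tenths, is estimated at 2.14 Å and calculated at 2.15 Å.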